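The forecaster had the drawn structures, the list of bonds that change, and the boat shape asked about. It had no energy, no distance and no bond order from any calculation.

What do the structures say? The reactant `Clc1ccc(/[CH:1]=[CH:7]\[CH2:4][O:6][CH:5]=[CH2:2])cc1` carries a vinyl group and an allylic chain on the ether oxygen O6. The product is `Clc1ccc([C@H:1]([CH2:2][CH:5]=[O:6])[CH:7]=[CH2:4])cc1`. C2-C1 forms and O6-C4 breaks. C5-O6 rises to a double bond, which gives the aldehyde. C4-C7 rises to a double bond as well, which gives the terminal vinyl group. C2-C5 drops to a single bond, and C7-C1 drops to a single bond. The chloroaryl ring sits on C1. The reacting atoms C1, C7, C4, O6, C5 and C2 make up a ring of six atoms in a boat.

How high did the forecaster put the barrier? The forecaster reasoned that the conjugation of the C7-C1 double bond with the aryl ring would be given up as C1 becomes saturated, and that this should raise the cost. It thought that the aryl group on C1 would support the partial radical or cationic character of the allyl end, and that this should offset a part of that cost. The forecaster argued that the cis double bond would force the aryl group into a pseudo-axial place in a chair, so that the boat should be at less of a disadvantage than usual. The boat was still expected to pay for the eclipsing of its two fragments.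

What look did it give the transition state? The forecaster pictured a long distance for the forming carbon-carbon bond, and it pictured a stretched carbon-oxygen bond beside it. It judged the bond order gained and the bond order given up to be comparable, so that the saddle point should lie in the middle of the path.

Now the geometry of the optimised saddle point. The forming bond appears with a C2-C1 distance of 2.50 Å at the transition state, against a C2-C1 distance of 1.54 Å at the product end of the path. The blind forecast of 2.30 Å for C2-C1 at the transition state was 0.20 Å too short.

The breaking bond starts with an O6-C4 distance of 1.42 Å at the reactant end of the path, and at the saddle point the structure has an O6-C4 distance of 2.04 Å at the transition state. For this bond, the forecast of 1.95 Å for O6-C4 was 0.09 Å too short, which counts as a hit.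

How far have the two bonds come? A convention is needed for that: charges are IAO charges and bond orders are Wiberg bond orders in the IAO basis, at B3LYP-D3(BJ)/def2-SVP. By this count C2-C1 has covered 27% of the way to its product bond order at the transition state, while O6-C4 has covered 65% of the way to its product bond order. The bond order given up thus runs ahead of the bond order gained, whereas the forecaster had judged the two to be comparable. In the mean, the two forming and breaking bonds have made 46% of their change in bond order on average. On the place of the saddle point along the path, the blind forecast that the transition state would be central holds: the saddle point is central.

What remains is the height. The convention for the energies: the level is ωB97M-V/def2-TZVP//B3LYP-D3(BJ)/def2-SVP in the gas phase and the energies are given in electronic energy, unless something else is named; a barrier is counted from the minimum at the reactant end of the path. The product side lies at a -15.1 kcal/mol reaction energy in electronic energy between the minima at the two ends of the path at ωB97M-V/def2-TZVP//B3LYP-D3(BJ)/def2-SVP in the gas phase. One functional of the set yields a 31.6 kcal/mol barrier in electronic energy above the minimum at the reactant end of the path at B3LYP-D3(BJ)/def2-TZVP//B3LYP-D3(BJ)/def2-SVP in the gas phase. Another yields a 42.5 kcal/mol barrier in electronic energy above the minimum at the reactant end of the path at M06-2X/6-31G(d)//B3LYP-D3(BJ)/def2-SVP in the gas phase. The climb from the reactant minimum to the boat comes out as a 40.4 kcal/mol barrier in electronic energy above the minimum at the reactant end of the path at ωB97M-V/def2-TZVP//B3LYP-D3(BJ)/def2-SVP in the gas phase. Set against that number, the blind forecast of 32.0 kcal/mol for the barrier in electronic energy above the minimum at the reactant end of the path at ωB97M-V/def2-TZVP//B3LYP-D3(BJ)/def2-SVP in the gas phase was 8.4 kcal/mol too low.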